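Here is today's problem: carbon monoxide meets an amine-bearing azadiene in the reaction `[C-:4]#[O+:6].C=N[C:9](=C)[NH:1]C>>C=N[C:9](=C)[C:4](=[O:6])[NH:1]C`. How high is the barrier, and what is the reaction energy? Give both in the following convention. The saddle point and the energies are the RGD1 data set's: electronic energies at B3LYP-D3/TZVP in the gas phase, each side as the set optimised it, each molecule on its own. The set assigned the saddle point to this reaction with a trained classifier and reports no path followed from it at a DFT level. Bond orders (Wiberg, IAO basis) and IAO charges are ours, at B3LYP-D3(BJ)/def2-SVP on the set's geometries.

Let us read the structures. In the reactant `C=N[C:9](=C)[NH:1]C` the nitrogen N1, which carries a methyl group and a hydrogen, is bonded to C9. In the product `C=N[C:9](=C)[C:4](=[O:6])[NH:1]C` the carbon C4 of carbon monoxide stands between these two atoms as an amide carbonyl. Which bonds change? C4-C9 forms, N1-C4 forms, and N1-C9 breaks. You see that one carbon atom takes on two new neighbours that were bonded to each other.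

What kind of transition state does that give? The reacting atoms N1, C4 and C9 form a ring of three atoms. How do its sides stand? The optimised saddle point has lengths of 1.76 Å for C4-C9 and 1.58 Å for N1-C4 and 1.69 Å for N1-C9 at the transition state. How far has each bond changed there? On the new bonds, C4-C9 stands at 64% of its change in bond order, and N1-C4 stands at 66% of its change in bond order. For the breaking bond, N1-C9 stands at 44% of its change in bond order. Where does that place the saddle point? By this measure the transition state is central.

Now, how high is the climb? The calculation finds a barrier above the separate reactants that comes to 73.8 kcal/mol. And what does the insertion return? The computed balance is a reaction energy of -25.0 kcal/mol. For the way back you have a reverse barrier of 98.8 kcal/mol above the product.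

The answer: a barrier of 73.8 kcal/mol above the separate reactants at B3LYP-D3/TZVP; a reaction energy of -25.0 kcal/mol at B3LYP-D3/TZVP.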